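Exam question: for the step `COC(=O)[C:5]#[N+:2][N-:6]C.CS(=O)(=O)[C:3]#[N:9]>>COC(=O)[c:5]1[n:2][n:6](C)[c:3](S(C)(=O)=O)[n:9]1`, which bonds change, what does the transition state look like, and how high is the barrier?

Partner A is `C[N-:6][N+:2]#[C:5]C(=O)OC`, which bears N2, C5 and N6, and partner B is `CS(=O)(=O)[C:3]#[N:9]`, which bears C3 and N9. Now the groups on the reacting atoms. C5 carries the ester group and is drawn with a triple bond to N2. N2 bears a formal positive charge, and its neighbour N6 bears a formal negative charge and the methyl group. In partner B, C3 carries the methylsulfonyl group and is drawn with a triple bond to N9.

The drawn product is a five-membered ring that runs through C5, N2, N6, C3 and N9. Two bonds form, C5-N9 and N6-C3, and none is drawn as breaking. The step drawn here, read from left to right, is a 1,3-dipolar cycloaddition of a nitrile imine to a nitrile.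

Three questions follow from the drawing. How far has each new bond come at the transition state? Which orbital pair of the two partners lies closer? What does it cost to bend each partner into shape?

The optimised saddle point has a single imaginary frequency of 222i cm-1, and lengths of 2.38 Å for C5-N9 and 2.14 Å for N6-C3 at the transition state. In the product, the ring bonds are a C5-N9 distance of 1.37 Å at the product end of the path and an N6-C3 distance of 1.36 Å. For the electronic picture, by bond order is meant the Wiberg bond order in the IAO basis, at B3LYP-D3(BJ)/def2-SVP. The transition state has a bond order of 0.18 for C5-N9 at the transition state and a bond order of 0.25 for N6-C3. Among the bonds present in the reactants, it has a bond order of 1.49 for N2-N6, a bond order of 2.07 for C5-N2 and a bond order of 2.64 for N9-C3. In terms of progress, C5-N9 has covered 13% of the way to its product bond order, and N6-C3 has covered 18% of the way to its product bond order. At the transition state, N6-C3 and C5-N9 are about equally far along. This is an early transition state, and along the path the bonds change in one stage.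

Turning to the orbitals, the gap from the HOMO of partner B to the LUMO of partner A at B3LYP-D3(BJ)/def2-SVP, 8.0 eV, is larger than the gap from the HOMO of partner A to the LUMO of partner B at B3LYP-D3(BJ)/def2-SVP, 5.2 eV.

The energies come next. Barriers are counted from the separated molecules; unless something else is named they are given in electronic energy, in the gas phase, at ωB97M-V/def2-TZVP//B3LYP-D3(BJ)/def2-SVP. For the bending of the partners, the electronic distortion energy of partner B at B3LYP-D3(BJ)/def2-SVP in the gas phase, 4.0 kcal/mol, is smaller than that of partner A, 10.5 kcal/mol. Against this cost stands an electronic interaction energy of -19.1 kcal/mol between the two distorted partners at the transition state at B3LYP-D3(BJ)/def2-SVP in the gas phase.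

How high is the barrier, then? The calculation gives a barrier of 1.9 kcal/mol in electronic energy above the separated molecules at ωB97M-V/def2-TZVP//B3LYP-D3(BJ)/def2-SVP in the gas phase. Beside it stands a barrier of 7.2 kcal/mol in electronic energy above the complex of the two partners at ωB97M-V/def2-TZVP//B3LYP-D3(BJ)/def2-SVP in the gas phase.

Where does the step end? It ends with a -95.4 kcal/mol reaction energy in electronic energy between the separate, relaxed molecules of the two sides at ωB97M-V/def2-TZVP//B3LYP-D3(BJ)/def2-SVP in the gas phase.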